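`CC/[CH:5]=[N+:1](/C)[O-:7].CC(=O)[C:9]#[CH:4]`

Two new bonds have to be made here: C5-C9 forms and O7-C4 forms. No bond drawn in the starting materials is cut outright. The nitrone `CC/[CH:5]=[N+:1](/C)[O-:7]` brings C5, N1 and O7, with the formal plus charge on N1 and the formal minus charge on O7. The alkynyl ketone `CC(=O)[C:9]#[CH:4]` brings C9, which carries the acetyl group, and C4, the terminal carbon with its hydrogen. As the two molecules join, C5-N1 drops to a single bond, and the triple bond C9-C4 is drawn as a double bond in the product. The product `CC[C@@H:5]1[N:1](C)[O:7][CH:4]=[C:9]1C(C)=O` is a five-membered heterocycle in which the ethyl group stays on C5, the methyl group on N1 and the acetyl group on C9.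

At the saddle point the reacting atoms C5, N1, O7, C4 and C9 form a ring of five atoms. The saddle point and the minima on both sides of it were optimised at B3LYP-D3(BJ)/def2-SVP in the gas phase, and each other level is a single point on those structures.

What does a bench chemist want to know from this? How high is the barrier at the level of the geometries? What do the other two levels give for the same saddle point? How many kilocalories lie between one answer and the next?

A word on conventions comes before any energy: what follows is electronic energy at B3LYP-D3(BJ)/def2-SVP in the gas phase wherever nothing else is named, with each barrier counted from the separated molecules. As for the barriers, with the saddle point and the minima on both sides kept as optimised at B3LYP-D3(BJ)/def2-SVP, the barrier in electronic energy above the separated molecules in the gas phase comes to 1.8 kcal/mol at B3LYP-D3(BJ)/def2-SVP, 6.6 kcal/mol at B3LYP-D3(BJ)/def2-TZVP and 9.0 kcal/mol at ωB97X-D/def2-TZVP.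

The reaction energies come next. At the level of the geometries the cycloaddition has a reaction energy in electronic energy between the separate, relaxed molecules of the two sides at B3LYP-D3(BJ)/def2-SVP in the gas phase that comes to -58.2 kcal/mol. With the second level there is a reaction energy in electronic energy between the separate, relaxed molecules of the two sides at B3LYP-D3(BJ)/def2-TZVP//B3LYP-D3(BJ)/def2-SVP in the gas phase that comes to -49.9 kcal/mol. The third level yields a reaction energy in electronic energy between the separate, relaxed molecules of the two sides at ωB97X-D/def2-TZVP//B3LYP-D3(BJ)/def2-SVP in the gas phase that comes to -55.1 kcal/mol.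

Now the shifts against the geometries' own level, in the same order. For the second level, going from B3LYP-D3(BJ)/def2-SVP to B3LYP-D3(BJ)/def2-TZVP//B3LYP-D3(BJ)/def2-SVP, in electronic energy in the gas phase, raises the barrier, counted from the separated molecules, by 4.8 kcal/mol. For the third level, going from B3LYP-D3(BJ)/def2-SVP to ωB97X-D/def2-TZVP//B3LYP-D3(BJ)/def2-SVP, in electronic energy in the gas phase, raises the barrier, counted from the separated molecules, by 7.2 kcal/mol.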